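Bonds to make and break in `O=C1CC[N+:4](=[CH2:9])[N-:1]1.C[Si](C)(C)[C:6]#[CH:2]>>C[Si](C)(C)[C:6]1=[CH:2][CH2:9][N:4]2CCC(=O)[N:1]21`: C9-C2 forms and N1-C6 forms, and nothing is broken outright as drawn. In the same step, C9-N4 drops to a single bond and C2-C6 goes from a triple bond to a double bond.

The first molecule is a five-membered cyclic amide with two ring nitrogens side by side. N1 carries the formal negative charge and sits directly on the carbonyl carbon. N4 carries the formal positive charge and sits on a ring methylene. C9 is a bare methylene end outside the ring, attached to N4. The second molecule is an alkyne: C6 carries a trimethylsilyl group and C2 carries one hydrogen.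

The product has one new five-membered ring. N1, N4, C9, C2 and C6 make up that ring, and its two nitrogens are shared with the old ring. Both formal charges are gone. C6 now bears N1 alongside the trimethylsilyl group, and C2 bears C9 alongside its hydrogen.

Of this reaction's class 42 reactions are computed by us and summarised on a card (the numbers of one class's reactions, counted together); each is, as drawn, a 1,3-dipolar cycloaddition of an azomethine imine to an alkyne; all of them pair an azomethine imine with a terminal alkyne; the card takes, of each reaction, the path that bonds the substituted carbon of the alkyne to the nitrogen end of the dipole. The setting: electronic energy, ωB97M-V/def2-TZVP//B3LYP-D3(BJ)/def2-SVP, the gas phase; a barrier is measured from the separated molecules. The card's barriers: median 9.9 kcal/mol; eight in ten from 4.4 kcal/mol to 13.3 kcal/mol. Tried on its own members, each left out in turn, the median of the others misses the calculated barrier by 2.7 kcal/mol on the mean; 43% of these estimates lie within two kcal/mol. Left out in its turn, this reaction is given 10.0 kcal/mol. Calculated, this reaction's barrier is 7.7 kcal/mol. That lies inside the span of the card's middle eight tenths. By 2.3 kcal/mol the estimate is too high: a miss about as large as the card's mean error, 2.7 kcal/mol. At the saddle point, for C9-C2 the card's middle eight tenths run from 2.05 Å to 2.28 Å, the card's estimate is 2.15 Å, the calculated length 2.05 Å; for N1-C6 the card's middle eight tenths run from 2.39 Å to 2.62 Å, the card's estimate is 2.50 Å, the calculated length 2.56 Å.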